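Which bonds have to be made and broken in `C1CC[CH:6]=[N+:9]([O-:4])C1.C[N:2]=[CH2:8]>>C[N:2]1[C@@H:6]2CCCC[N:9]2[O:4][CH2:8]1`?

As drawn, from left to right, this step is a 1,3-dipolar cycloaddition of a nitrone to an imine.

Two new bonds are needed: C6-N2 and O4-C8. Each partner also gives up a double bond as drawn: C6-N9 drops to a single bond, and N2-C8 drops to a single bond.

What are the two molecules on the left? The nitrone `[O-:4][N+:9]1=[CH:6]CCCC1` is a six-membered ring of N9, C6 and four methylene carbons, with the double bond between C6 and N9 inside the ring. N9 carries a formal positive charge, and O4, singly bonded to it, a formal negative charge. The imine `[CH2:8]=[N:2]C` is an open chain with a double bond between N2 and C8.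

What stands on the right? The product `C[N:2]1[CH2:8][O:4][N:9]2CCCC[C@@H:6]12` is a single neutral molecule with two rings. The new five-membered ring contains N2, C6, N9, O4 and C8, and it shares the C6-N9 bond with the six-membered ring of the nitrone.

What sits at the reacting atoms? C6 bears one hydrogen, and C8 is a methylene end with two hydrogens. A methyl group stands on N2. In the product, C6 is drawn with a defined configuration.

Energies, geometries and harmonic frequencies alike come from B3LYP-D3(BJ)/def2-SVP, gas phase; both reaction energies are differences between the separate, relaxed molecules of the two sides, product side less reactant side; in this class two molecules become one; free energies are for ideal gases at 298.15 K, each species at 1 atm. A correction of +18.1 kcal/mol leads from this step's reaction energy of -22.2 kcal/mol in electronic energy to -4.1 kcal/mol in free energy. +14.7 kcal/mol is the entropy term by itself: two freely moving molecules have become one, which trades translation and rotation for vibration; the rest of the correction, +3.4 kcal/mol, is zero-point energy and thermal enthalpy. Across all classes, over 22,021 computed steps in which two molecules become one (none larger than 28 non-hydrogen atoms), the corrections have their median at +18.1 kcal/mol; +16.1 kcal/mol to +19.7 kcal/mol holds four in five; so a step of no known class is estimated by its electronic reaction energy plus 18.1 kcal/mol, with 2.0 kcal/mol as the margin. That count is mostly of cycloadditions, though, and a whole class of any kind can lie outside its margin, often at about 15 kcal/mol. Counting this class alone, 73 steps give a median correction of +17.6 kcal/mol, four in five between +17.0 kcal/mol and +18.6 kcal/mol; this step lies inside that range. The reaction energy in free energy of a further step of this class is estimated by its electronic reaction energy plus 17.6 kcal/mol, the margin being 1.0 kcal/mol (how far that range reaches from its median); the margins told here describe the correction's spread, not the reaction energy's accuracy. For this step the coarser estimate, -4.1 kcal/mol, meets the computed value to the tenth. With the class known, -22.2 kcal/mol plus 17.6 kcal/mol comes to -4.6 kcal/mol, which leaves 0.5 kcal/mol to the computed -4.1 kcal/mol, inside the class's margin of 1.0 kcal/mol; on this step the rule by the count of molecules is the closer of the two.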